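The forecaster could see the two structures, the list of bonds that change, the level and the medium, and it could see no number from the calculation. The reaction as drawn is `C[CH:6]1O[C:7](N)=[N:9][CH2:8]1>>C[CH:6]1O[C:7]1(N)[N:9]=[CH2:8]`. In the reactant, a five-membered ring runs through C6, the oxygen, C7, N9 and C8. C6 carries the methyl group and C7 carries the amino group. On the product side, C6, C7 and the oxygen form a three-membered ring, with N9 and C8 outside it. C6-C7 forms and C6-C8 breaks, while C8-N9 rises to a double bond and C7-N9 drops to a single bond.

The forecaster reasoned that a relaxed five-membered ring would give way to a far less comfortable three-membered one. It concluded that the transition state would be late. It judged the carbon shift electronically unfavourable, and it expected a barrier above what a simple ring opening would cost. The forecaster pictured C6 bridging C7 and C8, and it expected both partial bonds to be long. It also expected the forming bond to be the shorter of the two, because the transition state should look like the product.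

The geometry of the path comes next. The path opens with a C6-C8 distance of 1.56 Å at the reactant end of the path. Its far end has a C6-C7 distance of 1.48 Å at the product end of the path. The saddle point between them has a single imaginary frequency of 339i cm-1, and the optimised structure there carries a C6-C7 distance of 2.07 Å at the transition state. The forecast of 2.05 Å for C6-C7 was 0.02 Å too short, which counts as a hit. The bond being broken stands at a C6-C8 distance of 2.82 Å. The forecast of 2.15 Å for C6-C8 was 0.67 Å too short. C6-C8 at the transition state, 2.82 Å, is longer than C6-C7, 2.07 Å. The motion across the saddle point can be apportioned as well: of the stretching of the two forming and breaking bonds in the imaginary mode, C6-C7 makes up 85%.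

Distances alone leave open how much bonding remains at these separations, and for that question the bond orders are of Wiberg's kind, in the IAO basis and the charges are IAO charges. The saddle point carries a bond order of 0.34 for C6-C7 at the transition state and a bond order of 0.19 for C6-C8. On the nitrogen, the two bonds stand at a bond order of 1.75 for C8-N9 and a bond order of 1.25 for C7-N9. Measured against the two ends of the path, C6-C7 has covered 36% of the way to its product bond order, and C6-C8 has covered 84% of the way to its product bond order. The two forming and breaking bonds have made 60% of their change in bond order on average. The blind forecast that the transition state would be late holds: this is a late transition state. As for the sequence, along the path C6-C8 changes before C6-C7. In its overall form, the path has a single stage.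

The energies remain to be discussed. The level is B3LYP-D3(BJ)/def2-SVP in the gas phase and the energies are given in electronic energy, unless something else is named; a barrier is counted from the minimum at the reactant end of the path. The two ends of the path are separated by a reaction energy of 40.3 kcal/mol in electronic energy between the minima at the two ends of the path at B3LYP-D3(BJ)/def2-SVP in the gas phase. The climb to the saddle point comes out as an 81.8 kcal/mol barrier in electronic energy above the minimum at the reactant end of the path at B3LYP-D3(BJ)/def2-SVP in the gas phase. The blind forecast of 62.0 kcal/mol for the barrier in electronic energy above the minimum at the reactant end of the path at B3LYP-D3(BJ)/def2-SVP in the gas phase was 19.8 kcal/mol too low. With the geometries unchanged, a better level, ωB97M-V/def2-TZVP, gives this step a barrier of 90.1 kcal/mol.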